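In `COC(=O)[C:6]#[N+:2][N-:9]C.C[CH:7]=[O:8]>>COC(=O)[C:6]1=[N:2][N:9](C)[C@H:7](C)[O:8]1` two bonds have to be made, C6-O8 and N9-C7, and none has to be broken outright. As drawn, from left to right, this step is a 1,3-dipolar cycloaddition of a nitrile imine to a carbonyl group. In the nitrile imine `C[N-:9][N+:2]#[C:6]C(=O)OC`, C6 carries the ester group and is triply bonded to N2, which bears the formal positive charge; N2 is singly bonded to N9, which bears the formal negative charge and a methyl group. The carbonyl compound `C[CH:7]=[O:8]` is acetaldehyde: C7 carries a methyl group and a hydrogen and is doubly bonded to O8. As the new bonds form, C6-N2 drops to a double bond and O8-C7 drops to a single bond. The product `COC(=O)[C:6]1=[N:2][N:9](C)[C@H:7](C)[O:8]1` contains a new five-membered ring with both formal charges gone. In that ring C6 now bears O8, the ester group and a double bond to N2, N9 now bears C7, and C7, drawn as a stereocentre, bears O8, N9, the methyl group and the hydrogen.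

Counted from the separated molecules: electronic energies, gas phase, geometries from B3LYP-D3(BJ)/def2-SVP throughout. Between B3LYP/def2-SVP and B3LYP-D3(BJ)/def2-SVP this step's barrier moves by -5.3 kcal/mol: from 9.6 kcal/mol to 4.3 kcal/mol. The 46 steps of its class computed alike show -6.5 kcal/mol in the median for that change, eight of ten between -8.0 kcal/mol and -4.6 kcal/mol: this step lies inside that span. For a next step of this class computed alike, add the class's median to its barrier at B3LYP/def2-SVP and allow 1.9 kcal/mol either way for the barrier at B3LYP-D3(BJ)/def2-SVP: it held in eight of ten or more of these steps. This step's own barriers, 9.6 kcal/mol at B3LYP/def2-SVP and 4.3 kcal/mol at B3LYP-D3(BJ)/def2-SVP, differ by 5.3 kcal/mol; once the median is added the distance is 1.2 kcal/mol (the sum: 3.1 kcal/mol): within the allowance. This step is one of the 46 steps counted.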